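`CC(=O)[N-:6][N+:4](C)=[CH2:8].C[C:7]#[C:2]CO`

What has to happen to the bonds? C8-C2 forms and N6-C7 forms; these two new bonds join `CC(=O)[N-:6][N+:4](C)=[CH2:8]` to the alkyne `C[C:7]#[C:2]CO`. In the first molecule C8 is a methylene carbon, doubly bonded to the positively charged N4, and N4 is bonded to the negatively charged N6, which carries the acetyl group. In the second, C7 bears a methyl group and C2 the hydroxymethyl group. With the two ends of each partner tied to each other, a ring closes, and the product `CC(=O)[N:6]1[N:4](C)[CH2:8][C:2](CO)=[C:7]1C` holds a five-membered ring of N6, N4, C8, C2 and C7. Along the way C8-N4 drops to a single bond, and the triple bond C2-C7 is drawn as a double bond in the product. The formal charges on N4 and N6 are gone.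

So much can be read from the drawings. What they leave open is the height of the saddle point, and a sceptic asks at once: height counted from where, in which kind of energy, and by which method? On that point, barriers are counted from the separated molecules; unless something else is named they are given in electronic energy, in the gas phase, at B3LYP-D3(BJ)/def2-SVP. The saddle point and the minima on both sides were optimised there, and all further values are single points on those structures.

How high is the climb at the geometry's own level? The calculation finds a barrier of 8.5 kcal/mol in electronic energy above the separated molecules at B3LYP-D3(BJ)/def2-SVP in the gas phase. And what does the ring closure return? For that, the same treatment has a reaction energy in electronic energy between the separate, relaxed molecules of the two sides at B3LYP-D3(BJ)/def2-SVP in the gas phase that comes to -64.6 kcal/mol.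

One number from one method is a thin basis. What comes out when only the basis set is exchanged? The single points yield a barrier of 12.0 kcal/mol in electronic energy above the separated molecules at B3LYP-D3(BJ)/def2-TZVP//B3LYP-D3(BJ)/def2-SVP in the gas phase. Set against the starting value, going from B3LYP-D3(BJ)/def2-SVP to B3LYP-D3(BJ)/def2-TZVP//B3LYP-D3(BJ)/def2-SVP, in electronic energy in the gas phase, raises the barrier, counted from the separated molecules, by 3.5 kcal/mol. The energy of reaction has to be asked about again too, and here the result is a reaction energy in electronic energy between the separate, relaxed molecules of the two sides at B3LYP-D3(BJ)/def2-TZVP//B3LYP-D3(BJ)/def2-SVP in the gas phase that comes to -55.5 kcal/mol.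

What if the basis set is kept and the other part of the name is exchanged? The answer is a barrier of 7.8 kcal/mol in electronic energy above the separated molecules at PBE0-D3(BJ)/def2-SVP//B3LYP-D3(BJ)/def2-SVP in the gas phase. As for the difference, going from B3LYP-D3(BJ)/def2-SVP to PBE0-D3(BJ)/def2-SVP//B3LYP-D3(BJ)/def2-SVP, in electronic energy in the gas phase, moves the barrier, counted from the separated molecules, by 0.7 kcal/mol, which counts as about the same.

What remains is a level whose name differs in both parts. It delivers a barrier of 13.0 kcal/mol in electronic energy above the separated molecules at ωB97X-D/6-311+G(d,p)//B3LYP-D3(BJ)/def2-SVP in the gas phase. Beside the geometry's own level, going from B3LYP-D3(BJ)/def2-SVP to ωB97X-D/6-311+G(d,p)//B3LYP-D3(BJ)/def2-SVP, in electronic energy in the gas phase, raises the barrier, counted from the separated molecules, by 4.5 kcal/mol.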